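Read the reaction as drawn before asking anything of it: `C1O[C@H:5]2[CH2:9][C@@H:7]12>>C1O[CH:5]=[CH:9][CH2:7]1`. C5 carries the ring oxygen and one hydrogen. C7 carries one hydrogen and an unlabelled methylene carbon, which is bonded to that same oxygen. C9 is a methylene group bonded to C5 and C7. So C5, C7 and C9 make up a three-membered ring, while C5, C7, the oxygen and the methylene carbon make up a four-membered ring, and the two rings share C7-C5. The product has one five-membered ring, with a double bond between C5 and C9. What has to change can be read from the two drawings: C7-C5 breaks, C9-H9 breaks, C7-H9 forms, and C9-C5 rises to a double bond.

The drawings put no price on any of this. What has to be known about the numbers before trusting them? Their origin, for a start: the saddle point and the minima on both sides were optimised at B3LYP-D3(BJ)/def2-SVP, and every other level here is a single point on those geometries. At the saddle point the reacting atoms form a ring of four atoms. Two questions stay open. How high is the barrier, and what is the reaction energy? And how far do those two numbers differ from one level to the next?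

Energies are given in electronic energy at B3LYP-D3(BJ)/def2-SVP in the gas phase, unless something else is named, and a barrier is counted from the minimum at the reactant end of the path. The step faces a barrier in electronic energy above the minimum at the reactant end of the path at B3LYP-D3(BJ)/def2-SVP in the gas phase that comes to 66.4 kcal/mol. Its balance is a reaction energy of -34.9 kcal/mol in electronic energy between the minima at the two ends of the path at B3LYP-D3(BJ)/def2-SVP in the gas phase.

But one level is only one level. Take the same basis set first: what does B3LYP/def2-SVP make of the step? On those geometries it returns a barrier in electronic energy above the minimum at the reactant end of the path at B3LYP/def2-SVP//B3LYP-D3(BJ)/def2-SVP in the gas phase that comes to 66.7 kcal/mol. For the whole step it finds a reaction energy of -34.4 kcal/mol in electronic energy between the minima at the two ends of the path at B3LYP/def2-SVP//B3LYP-D3(BJ)/def2-SVP in the gas phase. How large is the shift? In electronic energy in the gas phase, the change from B3LYP-D3(BJ)/def2-SVP to B3LYP/def2-SVP//B3LYP-D3(BJ)/def2-SVP moves the barrier, counted from the minimum at the reactant end of the path, by 0.3 kcal/mol, which counts as about the same.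

The next test changes the basis set as well: what stands at M06-2X/def2-TZVP? Here the calculation has a barrier in electronic energy above the minimum at the reactant end of the path at M06-2X/def2-TZVP//B3LYP-D3(BJ)/def2-SVP in the gas phase that comes to 66.4 kcal/mol. The whole step comes out as a reaction energy of -30.9 kcal/mol in electronic energy between the minima at the two ends of the path at M06-2X/def2-TZVP//B3LYP-D3(BJ)/def2-SVP in the gas phase. And the shift against the geometry's own level? In electronic energy in the gas phase, the change from B3LYP-D3(BJ)/def2-SVP to M06-2X/def2-TZVP//B3LYP-D3(BJ)/def2-SVP moves the barrier, counted from the minimum at the reactant end of the path, by 0.1 kcal/mol, which counts as about the same.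

One level remains to be asked. What barrier does it give? It yields a barrier in electronic energy above the minimum at the reactant end of the path at ωB97M-V/def2-TZVP//B3LYP-D3(BJ)/def2-SVP in the gas phase that comes to 64.0 kcal/mol. The step's balance now reads as a reaction energy of -32.2 kcal/mol in electronic energy between the minima at the two ends of the path at ωB97M-V/def2-TZVP//B3LYP-D3(BJ)/def2-SVP in the gas phase. The shift is still to be checked. In electronic energy in the gas phase, the change from B3LYP-D3(BJ)/def2-SVP to ωB97M-V/def2-TZVP//B3LYP-D3(BJ)/def2-SVP lowers the barrier, counted from the minimum at the reactant end of the path, by 2.4 kcal/mol.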